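In `C=C/[CH:8]=[N+:9](/C)[O-:1]` a vinyl group stands on C8 and a methyl group on N9. C8 and N9 are joined by a double bond, N9 bears the positive charge, and O1, the oxygen on N9, bears the negative one. In `O=[N+]([O-])[C:5]1=[CH:2]CCC1` a nitro group stands on C5, the carbon joined to C2 by the ring double bond, and C2 carries one hydrogen. Both atoms belong to a carbon ring of five atoms, and each has one ring methylene group as its remaining neighbour.

The reaction as drawn is `C=C/[CH:8]=[N+:9](/C)[O-:1].O=[N+]([O-])[C:5]1=[CH:2]CCC1>>C=C[C@@H:8]1[N:9](C)[O:1][C@@H:2]2CCC[C@:5]12[N+](=O)[O-]`. Two bonds form, C8-C5 and O1-C2, and they close a new ring of five atoms: C8, N9, O1, C2 and C5. In the same step C8-N9 drops to a single bond, and so does C5-C2, which the new ring then shares with the carbon ring. The vinyl group stays on C8, the nitro group on C5 and the methyl group on N9. As drawn, from left to right, this step is a 1,3-dipolar cycloaddition of a nitrone to an alkene. The group on the reacting carbon of the ring sits under the dipole's middle atom, and the ring that holds the reacting double bond points away from that atom.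

The path is told here in energies and bond orders. Unless something else is named, an energy here is an electronic energy at B3LYP-D3(BJ)/def2-SVP in the gas phase and a barrier is counted from the complex of the two partners. Charges are IAO charges and bond orders are Wiberg bond orders in the IAO basis. The atoms to watch are C8 with C5, and O1 with C2. What separates each pair at the opening of the stretch in which the bonds change? Once 3% of the stretch of the path in which the bonds change lies behind, the electronic energy at B3LYP-D3(BJ)/def2-SVP in the gas phase has come to 3.5 kcal/mol above the complex of the two partners; C8-C5 measures 2.91 Å (bond order 0.04), O1-C2 measures 2.33 Å (0.11).

Where on the way does the transition state lie? 48% of the stretch of the path in which the bonds change lies before the transition state. And how far have C8-C5 and O1-C2 come by then, counted in bond order? The two forming bonds have made 42% of their change in bond order at the transition state, on average: by that measure (under 40% early, over 60% late) it is central; where it lies on the way, in per cent of the stretch, is another measure.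

How high is the transition state? The calculation gives a barrier that comes to 13.3 kcal/mol in electronic energy above the complex of the two partners at B3LYP-D3(BJ)/def2-SVP in the gas phase. Beside it stands a barrier that comes to 14.4 kcal/mol in electronic energy above the complex of the two partners at ωB97M-V/def2-TZVP//B3LYP-D3(BJ)/def2-SVP in the gas phase.

One of the new bonds joins carbon to carbon, C8-C5, and the other joins oxygen to carbon, O1-C2. Do they change together, or one after the other? Along the path C8-C5 lags behind O1-C2. At which point of the stretch is each of them half changed? O1-C2 is half changed at 42% of the stretch of the path in which the bonds change, and C8-C5 is half changed at 70% of that stretch. Along the path the bonds change in one stage.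

Then C8, C5, O1 and C2 come up once more. What separates the two pairs once the transition state is passed? Once 75% of the stretch of the path in which the bonds change lies behind, the electronic energy at B3LYP-D3(BJ)/def2-SVP in the gas phase has come to 7.6 kcal/mol above the complex of the two partners; C8-C5 measures 2.09 Å (bond order 0.53), O1-C2 measures 1.52 Å (0.83).

The point at 75% of that stretch is not the path's end: its energy stands 19.0 kcal/mol above the minimum at the product end of the path. The calculation finds a -11.4 kcal/mol reaction energy in electronic energy between the minima at the two ends of the path at B3LYP-D3(BJ)/def2-SVP in the gas phase. For steps of this kind the more reliable ωB97M-V/def2-TZVP puts the reaction energy about 7 kcal/mol lower than B3LYP-D3(BJ)/def2-SVP does, which would make it about -18 kcal/mol for this step.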